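`C/[C:4](O)=[C:7](/C)[NH:3][CH:2]=O`

Four atoms, C4, C7, N3 and C2, make up the ring at the saddle point of `C/[C:4](O)=[C:7](/C)[NH:3][CH:2]=O>>[H]/[N:3]=[C:7](/C)[C:4](C)(O)[CH:2]=O`. What do the two drawn sides say? On the left, C4 carries a hydroxyl group and a methyl group, C7 carries a methyl group, and N3 joins C7 to the formyl carbon C2. On the right, C2 is bonded to C4. So C4-C2 forms and N3-C2 breaks, while N3-C7 rises to a double bond and C4-C7 drops to a single bond.

What has to be known next? The origin of the geometries, to begin with. The saddle point and the minima on both sides were optimised at B3LYP-D3(BJ)/def2-SVP, and every other level here is a single point on those geometries. How high does the saddle point stand at the geometry's own level? What do the other levels make of it? And by how much does each differ?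

Energies are given in electronic energy at B3LYP-D3(BJ)/def2-SVP in the gas phase, unless something else is named, and a barrier is counted from the minimum at the reactant end of the path. For the geometry's own level, the calculation brings a barrier in electronic energy above the minimum at the reactant end of the path at B3LYP-D3(BJ)/def2-SVP in the gas phase that comes to 69.5 kcal/mol. A sceptic strikes the dispersion term from the name next. That single point yields a barrier in electronic energy above the minimum at the reactant end of the path at B3LYP/def2-SVP//B3LYP-D3(BJ)/def2-SVP in the gas phase that comes to 70.5 kcal/mol. Another name and another basis set remain to be asked about. On the same geometries, the computed result is a barrier in electronic energy above the minimum at the reactant end of the path at ωB97M-V/def2-TZVP//B3LYP-D3(BJ)/def2-SVP in the gas phase that comes to 67.8 kcal/mol.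

And the two ends of the path, taken in the same order of levels? The geometry's own level has a 13.8 kcal/mol reaction energy in electronic energy between the minima at the two ends of the path at B3LYP-D3(BJ)/def2-SVP in the gas phase. Next comes a 14.6 kcal/mol reaction energy in electronic energy between the minima at the two ends of the path at B3LYP/def2-SVP//B3LYP-D3(BJ)/def2-SVP in the gas phase. The remaining level brings a 9.2 kcal/mol reaction energy in electronic energy between the minima at the two ends of the path at ωB97M-V/def2-TZVP//B3LYP-D3(BJ)/def2-SVP in the gas phase.

How large is each shift in the barrier, then? The dispersion term is the place to start. At B3LYP-D3(BJ)/def2-SVP, in electronic energy, the D3(BJ) dispersion term moves the barrier, counted from the minimum at the reactant end of the path, by 1.0 kcal/mol, which counts as about the same. And the remaining level? Set against B3LYP-D3(BJ)/def2-SVP, ωB97M-V/def2-TZVP//B3LYP-D3(BJ)/def2-SVP lowers the barrier, counted from the minimum at the reactant end of the path, by 1.7 kcal/mol, both in electronic energy in the gas phase.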